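`C[N-:8][N+:1]#[C:7]C(F)(F)F.N#C[C:4]#[CH:6]`

Two bonds have to be made, C7-C6 and N8-C4, and none of the links between the reacting atoms has to break outright. In `C[N-:8][N+:1]#[C:7]C(F)(F)F` the methyl group stands on N8, N8 is bonded to N1, and C7 carries the trifluoromethyl group; C7-N1 is drawn as a triple bond. In `[CH:6]#[C:4]C#N` C4 carries the cyano group, C6 carries the hydrogen, and C6-C4 is drawn as a triple bond as well. In `C[n:8]1[n:1][c:7](C(F)(F)F)[cH:6][c:4]1C#N` all five of these atoms belong to one ring: N8, N1, C7, C6 and C4, with C7-N1 and C6-C4 among its bonds. The step drawn here, read from left to right, is a 1,3-dipolar cycloaddition of a nitrile imine to an alkyne.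

The saddle point and the minima on both sides were optimised at B3LYP-D3(BJ)/def2-SVP, and every other level in this discussion is a single point on those geometries. At the saddle point the reacting atoms form a ring of five atoms. Two questions are open. How high does this saddle point stand above the complex of the two partners at each level? And how far does that height differ from one level to the next?

Barriers are counted from the complex of the two partners; unless something else is named they are given in electronic energy, in the gas phase, at B3LYP-D3(BJ)/def2-SVP. For the saddle point as optimised, the calculation gives a 5.1 kcal/mol barrier in electronic energy above the complex of the two partners at B3LYP-D3(BJ)/def2-SVP in the gas phase. The first single point on these structures yields a 4.2 kcal/mol barrier in electronic energy above the complex of the two partners at PBE0-D3(BJ)/def2-SVP//B3LYP-D3(BJ)/def2-SVP in the gas phase. The second comes out as a 7.3 kcal/mol barrier in electronic energy above the complex of the two partners at ωB97X-D/def2-SVP//B3LYP-D3(BJ)/def2-SVP in the gas phase. A third single point brings a 9.1 kcal/mol barrier in electronic energy above the complex of the two partners at ωB97X-D/def2-TZVP//B3LYP-D3(BJ)/def2-SVP in the gas phase. The fourth arrives at an 8.6 kcal/mol barrier in electronic energy above the complex of the two partners at ωB97M-V/def2-TZVP//B3LYP-D3(BJ)/def2-SVP in the gas phase.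

Now the reaction energies, which span the path from the complex to the product ring. The optimised minima themselves have a reaction energy of -110.5 kcal/mol in electronic energy between the minima at the two ends of the path at B3LYP-D3(BJ)/def2-SVP in the gas phase. The first single point supplies a reaction energy of -122.4 kcal/mol in electronic energy between the minima at the two ends of the path at PBE0-D3(BJ)/def2-SVP//B3LYP-D3(BJ)/def2-SVP in the gas phase. The second supplies a reaction energy of -121.3 kcal/mol in electronic energy between the minima at the two ends of the path at ωB97X-D/def2-SVP//B3LYP-D3(BJ)/def2-SVP in the gas phase. The third stands at a reaction energy of -114.3 kcal/mol in electronic energy between the minima at the two ends of the path at ωB97X-D/def2-TZVP//B3LYP-D3(BJ)/def2-SVP in the gas phase. The fourth stands at a reaction energy of -115.3 kcal/mol in electronic energy between the minima at the two ends of the path at ωB97M-V/def2-TZVP//B3LYP-D3(BJ)/def2-SVP in the gas phase.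

What remains is the distance of each single-point barrier from the barrier at the geometry's own level, taken in the order used so far. As for the first single point, in electronic energy in the gas phase, the change from B3LYP-D3(BJ)/def2-SVP to PBE0-D3(BJ)/def2-SVP//B3LYP-D3(BJ)/def2-SVP moves the barrier, counted from the complex of the two partners, by 0.9 kcal/mol, which counts as about the same. For the second, in electronic energy in the gas phase, the change from B3LYP-D3(BJ)/def2-SVP to ωB97X-D/def2-SVP//B3LYP-D3(BJ)/def2-SVP raises the barrier, counted from the complex of the two partners, by 2.3 kcal/mol. With the third, in electronic energy in the gas phase, the change from B3LYP-D3(BJ)/def2-SVP to ωB97X-D/def2-TZVP//B3LYP-D3(BJ)/def2-SVP raises the barrier, counted from the complex of the two partners, by 4.1 kcal/mol. With the fourth, in electronic energy in the gas phase, the change from B3LYP-D3(BJ)/def2-SVP to ωB97M-V/def2-TZVP//B3LYP-D3(BJ)/def2-SVP raises the barrier, counted from the complex of the two partners, by 3.5 kcal/mol.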